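`C[C:5](C)=[N+:1]=[N-:8].C/[CH:6]=[CH:2]/C=O`

The new bonds are C5-C2 and N8-C6, while C5-N1 drops to a single bond and C2-C6 drops to a single bond, in this reaction: `C[C:5](C)=[N+:1]=[N-:8].C/[CH:6]=[CH:2]/C=O>>C[C:5]1(C)[N:1]=[N:8][C@@H:6](C)[C@@H:2]1C=O`. The step drawn here, read from left to right, is a 1,3-dipolar cycloaddition of a diazo compound to an alkene.

The diazo compound `C[C:5](C)=[N+:1]=[N-:8]` has C5, N1 and N8 in a chain. C5 is a carbon that carries two methyl groups and no hydrogen. It is double-bonded to N1, the middle atom of the chain, which bears the formal positive charge. N8 stands at the end of the chain and bears the formal negative charge. The partner is crotonaldehyde, `C/[CH:6]=[CH:2]/C=O`, with a carbon-carbon double bond drawn trans between C6 and C2. C6 carries a methyl group and one hydrogen. C2 carries one hydrogen and the aldehyde group, whose carbon-oxygen double bond stands unchanged on both sides of the arrow. The new bonds pair the two ends of the diazo chain with the two alkene carbons: C5 with C2, the carbon that holds the aldehyde group, and N8 with C6, the carbon that holds the methyl group.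

The product `C[C@@H:6]1[N:8]=[N:1][C:5](C)(C)[C@H:2]1C=O` is a five-membered ring of C5, N1, N8, C6 and C2, with a nitrogen-nitrogen double bond between N1 and N8 and no formal charge left on either nitrogen. C5 now bears its two methyl groups, N1 and C2. C2 bears the aldehyde group, one hydrogen, C5 and C6. C6 bears its methyl group, one hydrogen, N8 and C2. Both C6 and C2 are drawn as stereocentres.

Counted from the separated molecules; in this class two molecules meet at the saddle point; all at B3LYP-D3(BJ)/def2-SVP in the gas phase, the geometries and harmonic frequencies too. Vibrations keep half a quantum each even at absolute zero: the zero-point energy; its change on the way to the saddle point goes into the barrier. This reaction's barrier: 5.3 kcal/mol in electronic energy, 7.1 kcal/mol with zero-point energy; the correction is +1.8 kcal/mol. 641 reactions of the class are counted: their median correction is +1.6 kcal/mol, and four of five run from +1.2 kcal/mol to +2.0 kcal/mol. Adding 1.6 kcal/mol to the electronic barrier of each of these reactions gave the one with zero-point energy to within 0.4 kcal/mol in at least four cases in five: the margin to keep. For this reaction the sum is 6.9 kcal/mol, the computed barrier 7.1 kcal/mol: a gap of 0.2 kcal/mol, inside the margin.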